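`[H]/[N:8]=[C:7]([O:4]C)/[C:6](O)=[CH:2]/N>>C[O:4][CH:2](N)[C:6](O)=[C:7]=[NH:8]`

As drawn, the reactant is a chain of three carbons: an imidate carbon that carries a methoxy group and an imine nitrogen, a middle carbon with a hydroxyl group, and an end carbon with an amino group. The methoxy oxygen changes its place along this chain: C2-O4 forms and C7-O4 breaks. The product is drawn as a ketenimine.

Reactant end of the path, transition state, product end: in that order, the labelled atoms' IAO charges, at B3LYP-D3(BJ)/def2-SVP, in e: C2 -0.06, 0.16, 0.20; C6 0.10, 0.01, 0.07; C7 0.32, 0.21, 0.10; O4 -0.33, -0.45, -0.41; N8 -0.53, -0.49, -0.36.

O4 is the methoxy oxygen and C7 the imidate carbon that holds it in the reactant; among the labelled atoms O4 and C7 have become more negative on the way to the transition state, by 0.12 e and 0.11 e, more than any other.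

C2 is the end carbon of the chain, bonded to the amino group and to one hydrogen, and among the labelled atoms C2 has become more positive by 0.22 e on the way to the transition state, more than any other.

Once more in the order reactant end of the path, transition state, product end, the bonds that change have these Wiberg orders (IAO basis, at B3LYP-D3(BJ)/def2-SVP): C2-O4 0.01, 0.40, 0.92; C7-O4 1.05, 0.42, 0.01; C6-C2 1.60, 1.10, 0.95; C7-C6 1.07, 1.50, 1.70; C7-N8 1.73, 1.86, 2.06.

The methoxy oxygen is joined to C7 in the reactant and to C2 in the product, and the four atoms C2, C6, C7 and O4 form the ring of the transition state, with N8 outside it. In the calculation, at the transition state C7-O4, which breaks, has gone through 60% of its change in bond order, the most among the bonds that form or break, and C2-O4, which forms, through 43%, the least.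

C7-O4 makes up 62% of the stretching of the two forming and breaking bonds in the transition state's imaginary mode (458i cm-1): the largest share.

The Wiberg orders of an atom's own changing bonds, summed at the reactant end of the path, then at the transition state, then at the product end: O4 (C2-O4 and C7-O4): 1.06, 0.82, 0.93, with its lowest value at the transition state; C7 (C7-O4, C7-C6 and C7-N8): 3.85, 3.78, 3.77, with less than 0.10 between the three; C2 (C2-O4 and C6-C2): 1.61, 1.50, 1.87, with its lowest value at the transition state.

For the passage of the methoxy group from C7 to C2, the calculation gives a barrier in electronic energy above the minimum at the reactant end of the path at ωB97M-V/def2-TZVP//B3LYP-D3(BJ)/def2-SVP in the gas phase that comes to 71.1 kcal/mol.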